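Take this amide: `CC[C@@H:2](NC(=O)c1ccc(Cl)cc1)[C@@H:5]1[CH2:6][CH2:3][C@@H:8]([c:1]2ccc(OC(F)F)cc2)[CH2:4][CH2:7]1`. Both energies and geometries were obtained with a neural network potential, OrbMol v2. Start at the ethyl group at the far end of the chain. It joins C2, a stereocentre that also holds the amide nitrogen, and from that nitrogen a carbonyl leads out to a benzene ring with chlorine across from its attachment point. C2 is bonded to C5, and there the cyclohexane begins. Walk around it: C5-C7-C4-C8-C3-C6, then back to C5. C8 stands across the ring from C5 and holds C1, a carbon of another benzene ring, which carries a difluoromethoxy group on its far side. The amide arm and this aryl group ride along on C5 and C8 while the ring carbons fold. The step is a cyclohexane ring passing out of its chair. The drawing gives us the bonds and the stereocentres, and it leaves the ring's shape open. Which way do the groups on C5 and C8 point at the start? What shape does the ring reach at the end of the step? How deep does the puckering go along the way? How much energy does the step take, and where does the final form sit against the start? C2 on C5 is equatorial and C1 on C8 is equatorial in the starting chair. A chair stands at the start and a twist-boat at the end. The ring's puckering amplitude moves from 0.57 Å through 0.59 Å in the transition structure to 0.78 Å. The potential was fitted to ωB97M-V with def2-TZVPD. Now for the energies of the step. Barriers count from the starting minimum, as gas-phase electronic energy. In this ring the step takes a climb of 10.9 kcal/mol to the saddle point. The path was followed from a single starting conformer. Counted from the start, the final form is 6.0 kcal/mol higher. From the twist-boat the ring needs 4.9 kcal/mol for the reverse step. The inverted chair lies beyond this step and was left out.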